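`Br[C:9]#[N+:5][O-:3].FC(F)(F)[N:8]=[CH2:4]`

What does exchanging the group on C9, hydrogen for bromo, do to the barrier and the transition state of this ring closure?

Both reactions share the same partner, `FC(F)(F)[N:8]=[CH2:4]`, in which N8 carries the trifluoromethyl group and a double bond joins N8 to the methylene end C4. Both also share the chain C9, N5, O3 of the other molecule, with a triple bond from C9 to N5 and a single bond from N5 to O3. The bromo member runs as `Br[C:9]#[N+:5][O-:3].FC(F)(F)[N:8]=[CH2:4]>>FC(F)(F)[N:8]1[C:9](Br)=[N:5][O:3][CH2:4]1`, the hydrogen member as `[CH:9]#[N+:5][O-:3].FC(F)(F)[N:8]=[CH2:4]>>FC(F)(F)[N:8]1[CH:9]=[N:5][O:3][CH2:4]1`. In each, C9-N8 forms, O3-C4 forms, and a ring of five atoms closes. C9-N5 drops to a double bond and N8-C4 drops to a single bond.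

The two members differ at C9 alone: it bears a hydrogen atom in one and a bromine atom in the other. C9 gains a bond in this step, and the exchanged group stands directly on a reacting atom. Three things are open. Does the barrier change, and in which direction? Has one new bond come further than the other at the transition state, in either member? Where do the two steps end?

The level is ωB97M-V/def2-TZVP//B3LYP-D3(BJ)/def2-SVP in the gas phase and the energies are given in electronic energy, unless something else is named; a barrier is counted from the separated molecules. On the barrier, the calculation finds that going from the hydrogen member to the bromo member lowers the barrier in electronic energy above the separated molecules at ωB97M-V/def2-TZVP//B3LYP-D3(BJ)/def2-SVP in the gas phase by 3.4 kcal/mol, from 11.9 kcal/mol to 8.5 kcal/mol.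

Now each transition state, bond by bond. The charges are IAO charges and the bond orders are of Wiberg's kind, in the IAO basis, at B3LYP-D3(BJ)/def2-SVP. The bond at the exchanged carbon is the one to inspect now, C9-N8, and then O3-C4 at the other end of the chain. In the optimised structures, at the transition state of the hydrogen member, C9-N8 and O3-C4 are about equally far along, and O3-C4 and C9-N8 are about equally far along at the transition state of the bromo member. Across the pair, the two members are about the same in the share of its change in bond order that C9-N8 has made, the share of its change in bond order that O3-C4 has made, the charge on C9, the charge on O3, the charge on N8 and the charge on C4, all at the transition state. Which place on the path do these saddle points take? The transition state is early in both members.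

In the products, C9 keeps its group and stands between N8 and N5, with O3 and C4 completing the ring. For these end points, the reaction energy in electronic energy between the separate, relaxed molecules of the two sides at ωB97M-V/def2-TZVP//B3LYP-D3(BJ)/def2-SVP in the gas phase for the hydrogen member, -44.0 kcal/mol, is higher than that for the bromo member, -48.0 kcal/mol.

One last look goes to the barrier of the two members: the barrier in electronic energy above the separated molecules at B3LYP-D3(BJ)/def2-SVP in the gas phase for the hydrogen member, 8.7 kcal/mol, is higher than that for the bromo member, 5.3 kcal/mol.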